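Two bonds to break and two to build up in order, in `Brc1ccc(-[n:5]2[n:4][n:1][c:8](-c3ccccc3)[n:3]2)cc1>>Brc1ccc([N-:5][N+:3]#[C:8]c2ccccc2)cc1.[N:4]#[N:1]`: C8-N1 and N5-N4 break, while C8-N3 and N4-N1 end up as triple bonds. As drawn, from left to right, this step is a loss of dinitrogen from a 2,5-disubstituted tetrazole to a nitrile imine.

The reactant, `Brc1ccc(-[n:5]2[n:4][n:1][c:8](-c3ccccc3)[n:3]2)cc1`, has a five-membered ring of four nitrogens and one carbon and carries no formal charge as drawn. Going round the ring, the atoms run N5, N4, N1, C8, N3 and back to N5. N5 is bonded to N4 and N3 in the ring, and it also carries the para-bromophenyl group. C8, the one ring carbon, is bonded to N1 and N3, and it also carries an unsubstituted phenyl group. N4, N1 and N3 carry no substituent, and N3 is the ring atom bonded to both substituted positions. The bromine is on the aryl ring, at the position para to N5, and no bond of either aryl ring is on the list of changes. The two breaking bonds are not neighbours at one atom: they lie at the two ends of the N4 and N1 pair, so that pair leaves the ring as a unit.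

That unit is `[N:4]#[N:1]`, with N4-N1 as its triple bond. What remains of the ring is the open chain of N5, N3 and C8 in `Brc1ccc([N-:5][N+:3]#[C:8]c2ccccc2)cc1`: C8-N3 is a triple bond, N3 bears a formal positive charge, and N5 bears a formal negative charge.

The geometries come from B3LYP-D3(BJ)/def2-SVP; the barriers, electronic energies in the gas phase, count from the reactant at its lowest located minimum. This step's barrier is 37.9 kcal/mol at B3LYP/def2-SVP and 38.0 kcal/mol at B3LYP-D3(BJ)/def2-SVP: it moves by +0.1 kcal/mol. Its class, 125 steps computed alike, has a median of 0.0 kcal/mol for that change, with eight of ten from -0.5 kcal/mol to +0.2 kcal/mol: this step lies inside that span. A small median move, 0.0 kcal/mol: on a next step of this class computed alike allow for 0.5 kcal/mol around the barrier at B3LYP/def2-SVP with the median added: so near the sum came to the barrier at B3LYP-D3(BJ)/def2-SVP in eight of ten or more of these steps. For this step the sum is 37.9 kcal/mol and the barrier at B3LYP-D3(BJ)/def2-SVP 38.0 kcal/mol: 0.1 kcal/mol apart, within the allowance.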